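`CCC/[C:8]([CH2:5]CC)=[O+:6]/[O-:1]`

What has to be made and broken at H5-O1 and H5-C5 in the step `CCC/[C:8]([CH2:5]CC)=[O+:6]/[O-:1]>>CCC/[C:8](=[CH:5]\CC)[O:6][OH:1]`, and what stands on each side of it?

The step drawn here, read from left to right, is a 1,4-shift of a hydrogen from the syn alkyl group of a carbonyl oxide to its end oxygen.

H5-O1 forms and H5-C5 breaks. The reactant `CCC[C:8]([CH2:5]CC)=[O+:6][O-:1]` is a carbonyl oxide: C8 carries a propyl group and is doubly bonded to O6, and O6, with a formal positive charge, is singly bonded to O1, with a formal negative charge. C5 belongs to a second propyl group on C8 and bears H5, another hydrogen and an ethyl group. The product `CC/[CH:5]=[C:8](\CCC)[O:6][OH:1]` is a neutral alkenyl hydroperoxide, in which O1 bears the former H5 and O6 links O1 to C8. C5-C8 rises to a double bond, and C8-O6 drops to a single bond. On the product side, C8 carries the propyl group, O6 and C5, while C5 carries one hydrogen and the ethyl group.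

By reaction energy is meant the difference between the reactant and the product, each at its lowest located minimum; all energies are electronic energies in the gas phase; only the level of the energy changes: the geometries are those of B3LYP-D3(BJ)/def2-SVP.

The reaction energy of this step is -18.8 kcal/mol at M06-2X/def2-TZVP, -17.4 kcal/mol at ωB97M-V/def2-TZVP; the shift is +1.4 kcal/mol.

For this class (62 counted steps), the shift has its median at +1.7 kcal/mol; +1.3 kcal/mol to +2.2 kcal/mol holds eight of ten; among those counted, this step lies inside that span.

For a further step in this class, add 1.7 kcal/mol to its reaction energy at M06-2X/def2-TZVP to estimate the one at ωB97M-V/def2-TZVP, give or take 0.5 kcal/mol, as far as that span reaches from the median; it is the shift's spread that the margin measures: how near either level comes to the true value is another matter.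

Worked on this step, -18.8 kcal/mol plus 1.7 kcal/mol makes -17.1 kcal/mol; at ωB97M-V/def2-TZVP the calculation gives -17.4 kcal/mol; the difference, 0.3 kcal/mol, is inside the margin.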